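`CC(=O)OC[C:8]1=[CH:7][O:3][C:4]1(C)C>>CC(=O)OC[C:8]([CH:7]=[O:3])=[C:4](C)C`

`CCC(=O)[C:8]1=[CH:7][O:3][C:4]1(C)C>>CCC(=O)[C:8]([CH:7]=[O:3])=[C:4](C)C`

Taken from left to right as drawn, the one reaction is a four-electron ring opening of a 2H-oxete and so is the other.

The single change between the two structures is the group on C8: an acetoxymethyl group in the acetoxymethyl member, a propanoyl group in the propanoyl member. On the left-hand side of each reaction stands an oxete, a four-membered ring of one oxygen and three carbon atoms. In that ring O3 is bonded to C7 and C4, C8 is bonded to C4 and C7, and C7 and C8 share the double bond. On the right-hand side of each reaction stands an open-chain unsaturated aldehyde. The O3-C4 bond is lost, and the ring is gone with it. O3-C7 rises to a double bond, which makes C7 the aldehyde carbon. C8-C4 rises to a double bond, and C7-C8 drops to a single bond. The varied group stands on C8 on both sides, and C8 is an atom whose bonds change. In the acetoxymethyl member a methylene carbon is bonded to C8, and the acetate oxygen and its carbonyl group lie further off, beyond that methylene carbon. In the propanoyl member the carbonyl carbon of the group is bonded directly to C8.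

Lower means more negative or less positive, and a lower member is named only where the two differ by more than 1.0 kcal/mol; the four numbers rest on the structures optimised in the gas phase; neither the kind of energy nor the level changes: each number is an electronic reaction energy at B3LYP-D3(BJ)/def2-SVP; either member's reaction energy is a difference between the reactant and the product, each at its lowest located minimum: right-hand side less left-hand side.

Taken in the gas phase, the reaction energy is -21.5 kcal/mol in the acetoxymethyl member's case and -16.0 kcal/mol in the propanoyl member's; the difference comes to 5.5 kcal/mol, and the lower value belongs to the acetoxymethyl member.

The reaction energies in a conductor-like polarizable continuum model of acetonitrile are -22.4 kcal/mol (the acetoxymethyl member) and -17.0 kcal/mol (the propanoyl member); the difference comes to 5.4 kcal/mol, and the lower value belongs to the acetoxymethyl member.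

The difference, the propanoyl member's reaction energy less the acetoxymethyl member's, is itself a reaction energy: that of a formal exchange, the propanoyl member's reaction run forwards and the acetoxymethyl member's run backwards.

The step from the gas phase to the conductor-like model of acetonitrile changes the reaction energy of the acetoxymethyl member by -0.9 kcal/mol and that of the propanoyl member by -1.0 kcal/mol; that takes the difference from +5.5 kcal/mol to +5.4 kcal/mol: a change of 0.1 kcal/mol.

For this class the count runs over 368 pairs, which draw on 264 reactions: by size, reaction energies shift by 1.0 kcal/mol in the median and differences change by 0.6 kcal/mol; eight in ten differences change by no more than 1.1 kcal/mol; for the 303 pairs that can be ranked in the gas phase, the ranking in the conductor-like model of acetonitrile is the same in 289, reversed in none and too close to call in 14; that count includes this pair.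

On a further pair from this class, take the difference as it stands in the gas phase and use that value in the conductor-like model of acetonitrile: eight pairs out of ten stay within 1.1 kcal/mol; the ranking is kept in 289 of 303 ranked pairs; one reaction energy alone shifts by 1.0 kcal/mol in the median, more than the 0.6 kcal/mol of a difference but short of double; what is measured is the change of medium, not the error of the continuum model.

For this pair the rule is off by 0.1 kcal/mol, a miss within the 1.1 kcal/mol that covers eight pairs in ten; in the gas phase as in the conductor-like model of acetonitrile, the lower reaction energy belongs to the acetoxymethyl member.

How often such an estimate holds was counted on some computed cases of the class; for further cases it may hold less often.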